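`CO[C:1]1=[C:2](c2ccco2)[C@H:4]2CC[C@@H:9]1[C:5]2=[O:8]`

Let us put one position on the board: C2. In one structure it carries a 2-furyl group, in the other a formyl group, and the rest of the two molecules is identical. We draw the 2-furyl member as `CO[C:1]1=[C:2](c2ccco2)[C@H:4]2CC[C@@H:9]1[C:5]2=[O:8]>>CO[C:1]1=[CH:9]CC[CH:4]=[C:2]1c1ccco1.[C-:5]#[O+:8]`. The formyl member starts from `COC1=C(C=O)[C@H]2CC[C@@H]1C2=O`.

The carbonyl carbon C5 bridges C4 and C9. C4-C5 breaks, C9-C5 breaks, and C5 leaves with O8 as carbon monoxide, with C5-O8 rising to a triple bond. In the ring that stays behind, C2-C1 drops to a single bond, while C4-C2 and C1-C9 each rise to a double bond. The varied group stands on C2, an atom that keeps its drawn neighbours. C2 is next to C4, one of the two atoms that lose a bond to C5.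

What does the swap at C2 do to the barrier? What happens at C4-C5, the bond beside the change, and what happens at C9-C5 across the ring? Let us bring in the energies: here the level is ωB97M-V/def2-TZVP//B3LYP-D3(BJ)/def2-SVP in the gas phase, energies are told in electronic energy and a barrier is measured from the reactant at its lowest located minimum, save where something else is named. For the swap itself, going from the formyl member to the 2-furyl member raises the barrier in electronic energy above the reactant at its lowest located minimum at ωB97M-V/def2-TZVP//B3LYP-D3(BJ)/def2-SVP in the gas phase by 1.2 kcal/mol, from 36.8 kcal/mol to 38.0 kcal/mol.

Now we look at the two saddle points, and by bond order is meant the Wiberg bond order in the IAO basis, at B3LYP-D3(BJ)/def2-SVP. We begin with C4-C5, the bond beside C2, and write both bonds down for each member. The formyl member shows 1.94 Å for C4-C5 and 2.37 Å for C9-C5 at the transition state of the formyl member. The 2-furyl member shows 1.92 Å for C4-C5 and 2.33 Å for C9-C5 at the transition state of the 2-furyl member. Setting the members side by side, the two members are about the same in the C4-C5 distance, the share of its change in bond order that C4-C5 has made and the share of its change in bond order that C9-C5 has made, all at the transition state.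

Our attention moves to the other bond, C9-C5, where C9-C5 at the transition state of the 2-furyl member, 2.33 Å, is shorter than that bond at the transition state of the formyl member, 2.37 Å.

Which bond has come further within each member? At the transition state of the formyl member, C4-C5 is less advanced than C9-C5, and C9-C5 is further along than C4-C5 at the transition state of the 2-furyl member.

Where do these saddle points stand along the path? In the calculation, the transition state is central in both members.

And where does the step end, with carbon monoxide gone and the ring left behind? Here the reaction energy in electronic energy between the separate, relaxed molecules of the two sides at ωB97M-V/def2-TZVP//B3LYP-D3(BJ)/def2-SVP in the gas phase for the formyl member, 7.5 kcal/mol, and that for the 2-furyl member, 7.2 kcal/mol, are about the same.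

At the bottom of the board we add one last pair of numbers. One entry is a 35.2 kcal/mol barrier in electronic energy above the reactant at its lowest located minimum at B3LYP-D3(BJ)/def2-SVP in the gas phase for the formyl member. Beside it goes a 34.2 kcal/mol barrier in electronic energy above the reactant at its lowest located minimum at B3LYP-D3(BJ)/def2-SVP in the gas phase for the 2-furyl member.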